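The dipole `COC(=O)[N-:5][N+:1](C)=[CH2:3]` carries a methyl group on the cationic N1, an unsubstituted methylene end at C3, and a methyl ester carbonyl group on the anionic N5. Its partner `NC(=O)[CH:6]=[CH2:9]` has a plain methylene end at C9 and a primary amide group on C6. As drawn, C3-C9 forms and N5-C6 forms, so a five-membered ring with two adjacent nitrogen atoms closes. In the same step C3-N1 drops to a single bond and C9-C6 drops to a single bond. The saddle point considered is the exo one, with the amide carbonyl group s-cis to the reacting C9-C6 double bond.

The forecaster reasoned that the amide is only a moderate acceptor and that the ester group on N5 draws density out of the dipole. It reasoned that the two partners would therefore be neither well nor badly paired, and it expected a barrier of middling height. For the reaction energy, the forecaster argued that trading two pi components for two sigma bonds while cancelling the separated charges should release a great deal of energy. It thought that the ester would trim that release and that the saturated ring would cost next to nothing.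

A convention is needed for the energies: the level is ωB97M-V/def2-TZVP//B3LYP-D3(BJ)/def2-SVP in the gas phase and the energies are given in electronic energy, unless something else is named; a barrier is counted from the separated molecules. On that footing the saddle point has a barrier of 0.3 kcal/mol in electronic energy above the separated molecules at ωB97M-V/def2-TZVP//B3LYP-D3(BJ)/def2-SVP in the gas phase. The blind forecast of 13.0 kcal/mol for the barrier in electronic energy above the separated molecules at ωB97M-V/def2-TZVP//B3LYP-D3(BJ)/def2-SVP in the gas phase was 12.7 kcal/mol too high. For the products, the computed result is a reaction energy of -57.5 kcal/mol in electronic energy between the separate, relaxed molecules of the two sides at ωB97M-V/def2-TZVP//B3LYP-D3(BJ)/def2-SVP in the gas phase. As to the energy released, the blind forecast of -40.0 kcal/mol for the reaction energy in electronic energy between the separate, relaxed molecules of the two sides at ωB97M-V/def2-TZVP//B3LYP-D3(BJ)/def2-SVP in the gas phase was 17.5 kcal/mol too high.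

The same saddle point can be quoted in other kinds of energy. Zero-point energy is the vibrational energy that a molecule keeps even in its lowest quantum state. With it included, the calculation gives a barrier of 2.5 kcal/mol in electronic energy with zero-point energy above the separated molecules at ωB97M-V/def2-TZVP//B3LYP-D3(BJ)/def2-SVP in the gas phase. The thermal terms then lead to a barrier of 1.6 kcal/mol in enthalpy above the separated molecules at ωB97M-V/def2-TZVP//B3LYP-D3(BJ)/def2-SVP in the gas phase. The next kind is the free energy, where one finds a barrier of 16.2 kcal/mol in free energy (harmonic, 1 atm) above the separated molecules at ωB97M-V/def2-TZVP//B3LYP-D3(BJ)/def2-SVP in the gas phase. Relative to the starting kind, going from electronic energy to free energy (harmonic, 1 atm) at B3LYP-D3(BJ)/def2-SVP in the gas phase raises the barrier, counted from the separated molecules, by 15.9 kcal/mol. Treating the low modes differently yields a barrier of 16.4 kcal/mol in free energy (low modes after Grimme, 1 atm) above the separated molecules at ωB97M-V/def2-TZVP//B3LYP-D3(BJ)/def2-SVP in the gas phase. Changing the standard state as well leaves a barrier of 14.5 kcal/mol in free energy (low modes after Grimme, 1 M) above the separated molecules at ωB97M-V/def2-TZVP//B3LYP-D3(BJ)/def2-SVP in the gas phase.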